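Start with what hangs on the atoms that react, as drawn: `c1ccc(O[C:5]([CH:4]=[C:10]=[O:2])=[O:1])cc1.FC(F)C[CH:8]=[O:3]>>FC(F)C[C@@H:8]1[O:1][C:5](Oc2ccccc2)=[CH:4][C:10](=[O:2])[O:3]1`.

As drawn, from left to right, this step is a [4+2] cycloaddition of an alpha-oxoketene with a carbonyl compound to a 1,3-dioxin-4-one.

The ketene partner, `[O:2]=[C:10]=[CH:4][C:5](=[O:1])Oc1ccccc1`, has a chain of three carbons. C5 at one end carries a phenoxy group and a doubly bonded oxygen, O1, and this end is a phenyl ester. C4 in the middle carries one hydrogen beside its two carbon neighbours. C10 at the other end is the ketene carbon, with O2 doubly bonded on one side and C4 doubly bonded on the other. The aldehyde, `[O:3]=[CH:8]CC(F)F`, has C8 as its carbonyl carbon, doubly bonded to O3. C8 also bears one hydrogen and a methylene, and that methylene leads on to a carbon with two fluorines and one hydrogen. The fluorines therefore sit on the carbon two bonds away from C8.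

Two bonds form, and each joins one molecule to the other. The ester oxygen O1 bonds to the aldehyde carbon, giving the new bond O1-C8. The aldehyde oxygen O3 bonds to the ketene carbon, giving the new bond C10-O3. O1-C5 drops to a single bond, C8-O3 drops to a single bond, and C4-C10 drops to a single bond, while C5-C4 rises to a double bond.

The product, `[O:2]=[C:10]1[CH:4]=[C:5](Oc2ccccc2)[O:1][C@@H:8](CC(F)F)[O:3]1`, has a new ring of six atoms: C8, O1, C5, C4, C10 and O3. The phenoxy group now stands on a ring double bond, C10 bears both O2 and O3, and C8 is a stereocentre holding O1, O3, its hydrogen and the fluorinated chain.

Electronic energies in the gas phase, barriers from the complex of the two partners; both levels on geometries from B3LYP-D3(BJ)/def2-SVP. From the separated molecules this step's barrier at B3LYP-D3(BJ)/def2-SVP reads -3.4 kcal/mol: the minus sign means that the saddle point lies below them; they first bind to a complex 9.9 kcal/mol below them, and from that complex the barriers here are counted. The depth of the complex is no sharp number here: in a double-zeta basis close partners borrow each other's basis functions, and that lowers both the complex and the transition state by a few kcal/mol against the separated molecules. This step's barrier reads 6.5 kcal/mol at B3LYP-D3(BJ)/def2-SVP and 8.7 kcal/mol at B3LYP-D3(BJ)/def2-TZVP, a move by +2.2 kcal/mol. The class's own record, 248 steps computed alike: a median move of +1.7 kcal/mol, eight of ten from +0.8 kcal/mol to +2.4 kcal/mol: this step lies inside that span. For a next step of this class computed alike: add the class's median to the barrier at B3LYP-D3(BJ)/def2-SVP and allow for 0.9 kcal/mol: in eight of ten or more of these steps the sum lay that near the barrier at B3LYP-D3(BJ)/def2-TZVP. For this step too the sum came within the allowance: 8.2 kcal/mol, 0.5 kcal/mol from its barrier at B3LYP-D3(BJ)/def2-TZVP; without the median added the miss is 2.2 kcal/mol; this step is itself among the 248 steps counted.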